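The methyl member: `C/[N:1]=[CH:9]/[C:6](C)=[CH:3]\[O:5][SiH:4](C)C>>C[N:1](/[CH:9]=[C:6](/C)[CH:3]=[O:5])[SiH:4](C)C`. The bromo member: `C/[N:1]=[CH:9]/[C:6](Br)=[CH:3]\[O:5][SiH:4](C)C>>C[N:1](/[CH:9]=[C:6](/Br)[CH:3]=[O:5])[SiH:4](C)C`. The two reactions drawn here belong to one class: read from left to right, each is a 1,5-shift of a silyl group from oxygen to nitrogen.

Both members share the same skeleton and the same silyl group, a silicon atom Si4 with one hydrogen and two methyl groups. Each starting molecule is an imine and a silyl enol ether in one chain: N1, which carries a methyl group, is double-bonded to C9; C9 is joined to C6; C6 is double-bonded to C3; and C3 is joined to O5, which holds Si4. In both members N1-Si4 forms and O5-Si4 breaks. The chain re-pairs its bonds: C9-C6 rises to a double bond, C3-O5 rises to a double bond, N1-C9 drops to a single bond and C6-C3 drops to a single bond. The one change between the two is the group on C6: a methyl group in the methyl member, a bromine atom in the bromo member. C6 is the middle atom of the chain, two bonds from O5 and two from N1, and both its chain bonds change; the bond to the group itself is untouched. Each product is an aldehyde at C3, joined through C6 to C9, with N1 now an enamine nitrogen bearing its methyl group and the silyl group.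

The two barriers have the same kind of zero: the reactant at its lowest located minimum; two barriers that lie 1.0 kcal/mol or less apart count as too close to call; the numbers compared are electronic energies at B3LYP-D3(BJ)/def2-SVP; no structure is optimised anew in the solvent model: the geometries are the gas-phase ones. The methyl member's barrier stands at 4.8 kcal/mol and the bromo member's at 4.5 kcal/mol in the gas phase, a gap of 0.3 kcal/mol: too close to call. In a conductor-like polarizable continuum model of toluene, the methyl member has a barrier of 5.2 kcal/mol and the bromo member one of 3.8 kcal/mol, a gap of 1.4 kcal/mol with the bromo member as the lower. Going from the gas phase to the conductor-like model of toluene, the barrier of the methyl member moves by +0.4 kcal/mol, that of the bromo member by -0.7 kcal/mol; the gap, the bromo member's barrier less the methyl member's, goes from -0.3 kcal/mol to -1.4 kcal/mol: a move of 1.1 kcal/mol. Across 64 counted pairs of 57 reactions in this class, a barrier's move has a median size of 0.6 kcal/mol, a gap's move one of 0.8 kcal/mol, and eight of ten gaps move by no more than 1.3 kcal/mol; the order that is called in the gas phase, in 38 pairs, stands in the conductor-like model of toluene in 32, is turned round in none and is too close to call in 6; this pair is one of those counted. For a further pair of this class, the gap in the gas phase carries over to the conductor-like model of toluene as it is, within 1.3 kcal/mol in eight cases of ten; a barrier's own median move, 0.6 kcal/mol, does not exceed a gap's 0.8 kcal/mol; none of these numbers says how accurate the continuum model is. Worked on this pair: a move of 1.1 kcal/mol, within the allowance of 1.3 kcal/mol; the order of the two is too close to call in the gas phase and called in the conductor-like model of toluene, with the bromo member the lower.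

How often such an estimate holds was counted on some computed cases of the class; for further cases it may hold less often.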